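`C[C:6](=O)[O:4]/[C:5](C)=[N:2]/c1cccc(C#N)c1>>C[C:6](=O)[N:2](c1cccc(C#N)c1)[C:5](C)=[O:4]`

`COC/[N:2]=[C:5](\C)[O:4][C:6](C)=O>>COC[N:2]([C:5](C)=[O:4])[C:6](C)=O`

The pair shown is made of two reactions of a single class: from left to right as drawn, a Mumm rearrangement each time.

The single change between the two structures is the group on N2: a 3-cyanophenyl group in the 3-cyanophenyl member, a methoxymethyl group in the methoxymethyl member. Each left-hand side is one molecule. In it, an acetyl group is bonded through its carbonyl carbon C6 to O4, and O4 is bonded to C5, which bears a methyl group and a double bond to N2. Each right-hand side is also one molecule: N2 bears two acetyl groups, with C5 and C6 as their carbonyl carbons, and O4 is the carbonyl oxygen on C5. In both members the right-hand side has the N2-C6 bond, which the left-hand side lacks, and the O4-C6 bond is gone. C5-N2 drops to a single bond, and C5-O4 rises to a double bond. The varied group is bonded directly to N2 on both sides of each reaction, and N2 is an atom whose bonds change. In the 3-cyanophenyl member, a ring carbon is the atom on N2, and the cyano group stands meta to that carbon, further off from the changing bonds. In the methoxymethyl member, a methylene carbon is the atom on N2, and the methoxy oxygen stands next to that carbon, one atom further off.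

Structures are not part of the comparison: reactants and products are the gas-phase ones in both media; right-hand side less left-hand side, taken between the reactant and the product, each at its lowest located minimum: that is either member's reaction energy; only the medium changes; the reaction energies stay electronic and at B3LYP-D3(BJ)/def2-SVP; lower means further towards the negative; at 1.0 kcal/mol or less apart, two reaction energies are too close to call.

The 3-cyanophenyl member has a reaction energy of -13.2 kcal/mol in the gas phase, the methoxymethyl member one of -20.4 kcal/mol: the methoxymethyl member is lower in reaction energy by 7.2 kcal/mol.

The 3-cyanophenyl member's reaction energy in a conductor-like polarizable continuum model of acetonitrile amounts to -14.7 kcal/mol, the methoxymethyl member's to -20.5 kcal/mol: the methoxymethyl member is lower in reaction energy by 5.8 kcal/mol.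

On paper, the methoxymethyl member's reaction forwards and the 3-cyanophenyl member's backwards add up to an exchange, whose energy is the methoxymethyl member's reaction energy less the 3-cyanophenyl member's.

The 3-cyanophenyl member's reaction energy shifts by -1.5 kcal/mol between the gas phase and the conductor-like model of acetonitrile; the methoxymethyl member's shifts by -0.1 kcal/mol; with its sign, the difference is -7.2 kcal/mol before and -5.8 kcal/mol after the change, 1.4 kcal/mol apart.

Within the class (136 counted pairs from 109 reactions), signs aside, the median is 0.9 kcal/mol for a reaction energy's shift and 0.7 kcal/mol for a difference's change, and 1.2 kcal/mol bounds the change in eight pairs out of ten; 96 pairs can be ranked in the gas phase, and in the conductor-like model of acetonitrile the ranking is unchanged in 92, reversed in none and lost, as too close, in 4; this pair was itself counted.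

For one more pair from the class, the difference in the conductor-like model of acetonitrile can be put equal to the one in the gas phase, a rule that is off by 1.2 kcal/mol or less eight times out of ten; the ranking is kept in 92 of 96 ranked pairs; for a single reaction energy the median shift is 0.9 kcal/mol, above the difference's 0.7 kcal/mol yet under two times that; the 1.2 kcal/mol reflects how the differences scatter, not how accurate the continuum model is.

This pair's own difference changes by 1.4 kcal/mol between the two settings, outside the rule's 1.2 kcal/mol; and the methoxymethyl member keeps the lower reaction energy from the gas phase to the conductor-like model of acetonitrile.

How often such an estimate holds was counted on some computed cases of the class; for further cases it may hold less often.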